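`CCOC(=O)[C@H:4]1[CH:5]=[N:7][CH2:2]1>>CCOC(=O)/[CH:4]=[CH:5]\[N:7]=[CH2:2]`

`C1COC([C@H:4]2[CH:5]=[N:7][CH2:2]2)O1>>C1COC(/[CH:4]=[CH:5]\[N:7]=[CH2:2])O1`

The two reactions shown share their class: either one, taken from left to right as drawn, is a four-electron ring opening of a 1-azetine.

The ethoxycarbonyl member and the 1,3-dioxolan-2-yl member share the same four reacting atoms: C4, C5, N7 and C2. On the left-hand side of each stands a four-membered ring, closed through C4, C5, N7 and C2 in that sequence, with a double bond between C5 and N7. On the right-hand side of each stands an open chain with these atoms in the same sequence. C4-C2 breaks. C4-C5 rises to a double bond, N7-C2 rises to a double bond, and C5-N7 drops to a single bond. The one group that is changed sits directly on C4, an atom whose bonds change, on both sides of each reaction. In the ethoxycarbonyl member it is an ethoxycarbonyl group, bonded to C4 through its carbonyl carbon. In the 1,3-dioxolan-2-yl member it is a 1,3-dioxolan-2-yl group, bonded to C4 through the ring carbon between its two oxygens.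

What is compared throughout is the reaction energy at B3LYP-D3(BJ)/def2-SVP in the gas phase; either member's reaction energy is a difference between the reactant and the product, each at its lowest located minimum: right-hand side less left-hand side; a difference of 1.0 kcal/mol or less is too close to call; above that, the lower reaction energy is the more negative or less positive one; the same structures, optimised at B3LYP-D3(BJ)/def2-SVP, are used for both kinds of energy, and the harmonic frequencies come from that level; free energy is meant at 298.15 K, with each molecule as an ideal gas at 1 atm. Taken in electronic energy, the reaction energy is -10.1 kcal/mol in the ethoxycarbonyl member's case and -7.1 kcal/mol in the 1,3-dioxolan-2-yl member's: a difference of 3.0 kcal/mol, and the ethoxycarbonyl member lies lower. The reaction energies in free energy are -10.7 kcal/mol (the ethoxycarbonyl member) and -9.3 kcal/mol (the 1,3-dioxolan-2-yl member): the ethoxycarbonyl member is lower in reaction energy by 1.4 kcal/mol. Run the 1,3-dioxolan-2-yl member's reaction forwards and the ethoxycarbonyl member's backwards, on paper: the energy of that exchange is the 1,3-dioxolan-2-yl member's reaction energy less the ethoxycarbonyl member's. As the kind of energy changes, the ethoxycarbonyl member's reaction energy shifts by -0.6 kcal/mol, the 1,3-dioxolan-2-yl member's by -2.2 kcal/mol: the difference goes from +3.0 kcal/mol to +1.4 kcal/mol, a change of 1.6 kcal/mol. Within the class (313 counted pairs from 264 reactions), 0.4 kcal/mol is the median size of a difference's change, 1.5 kcal/mol that of a reaction energy's shift; in eight pairs out of ten the change is 1.0 kcal/mol or less; ranking is possible in electronic energy for 232 pairs: in free energy the ranking comes out the same in 198, opposite in none, too close to call in 34; that count includes this pair. On a further pair from this class, no correction is applied: the difference in electronic energy is taken over in free energy, and eight times out of ten that misses by 1.0 kcal/mol or less; the lower member stays the lower in 198 of 232 pairs that can be ranked; the 0.4 kcal/mol of a difference compares with 1.5 kcal/mol for a reaction energy on its own: at least double; what is measured is the change of the kind of energy, not the error of the harmonic treatment. The rule, applied to this pair, misses by 1.6 kcal/mol, outside the 1.0 kcal/mol allowed; the ranking is the same both times: the ethoxycarbonyl member lies lower in electronic energy and in free energy.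

How often such an estimate holds was counted on some computed cases of the class; for further cases it may hold less often.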